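Start with the groups on the reacting atoms, and read them off the drawing: `[BH3-:8][NH3+:6].CC(C)(C)/[CH:9]=[N:4]/C>>[BH2:8][NH2:6].CC(C)(C)[CH2:9][NH:4]C`. As drawn, from left to right, this step is a transfer of two hydrogens from an amine borane to an imine.

What does the amine borane carry? B8 is joined to N6 by a single bond, with three hydrogens on B8 and three on N6, and the molecule holds no carbon at all. As drawn, N6 bears a formal plus charge and B8 a formal minus charge. Two of the hydrogens are named here after the atoms they start on: H6 on N6 and H8 on B8. The remaining two hydrogens on each of these atoms take part in no bond change.

And the imine? Its double bond joins C9 to N4. C9 bears one hydrogen and a tert-butyl group, whose quaternary carbon stands directly next to the reacting carbon and holds three methyl groups. N4 bears a methyl group and no hydrogen. Neither C9 nor N4 carries a formal charge as drawn. The tert-butyl group and the methyl group on N4 take part in no bond change either.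

Which bonds have to change? Two bonds break, both of them bonds to hydrogen: H6-N6 and B8-H8. Two bonds form: H6-N4 and H8-C9. Look at the partners: the hydrogen taken from nitrogen is bound to nitrogen again, and the hydrogen taken from boron is bound to carbon. C9-N4 drops to a single bond. B8-N6 is drawn as a single bond on both sides of the arrow.

What is new on the right? Two molecules stand there, neither with a formal charge: a secondary amine, in which C9 is now a methylene carbon, and a boron-nitrogen compound with two hydrogens on B8 and two on N6.

B3LYP-D3(BJ)/def2-SVP for energies, geometries and harmonic frequencies alike, ideal gases at 298.15 K and 1 atm each; in this class two molecules meet at the saddle point, and barriers count from the separated molecules. The Gibbs free energy of activation is the electronic barrier plus the changes in zero-point energy and thermal enthalpy, plus the entropy term, which is minus the temperature times the change in entropy. 4.8 kcal/mol in electronic energy, 15.3 kcal/mol in free energy: a correction of +10.5 kcal/mol. Two molecules become one unit at the saddle point, so free motion turns into vibration: the entropy term alone comes to +12.8 kcal/mol. 51 reactions of the class are counted: their median correction is +10.0 kcal/mol, and four of five run from +9.1 kcal/mol to +11.7 kcal/mol; here it lies inside that range. Adding 10.0 kcal/mol to the electronic barrier of each of these reactions gave the one in free energy to within 1.7 kcal/mol in at least four cases in five: the margin to keep. This reaction's own sum, 14.8 kcal/mol, misses the computed 15.3 kcal/mol by 0.5 kcal/mol: inside the margin. This step's electronic barrier is better taken from ωB97M-V/def2-TZVP, which on the same geometries gives 11.9 kcal/mol.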